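`CNC(=O)[C@@H:2]([CH3:5])[O:7][C:4](C)=[O:9]>>CNC(=O)[CH:2]=[CH2:5].C[C:4](=[O:7])[OH:9]`

`COC(=O)c1ccc([C@H:2]([CH3:5])[O:7][C:4](C)=[O:9])cc1>>COC(=O)c1ccc([CH:2]=[CH2:5])cc1.C[C:4](=[O:7])[OH:9]`

The two reactions shown share their class: either one, taken from left to right as drawn, is an ester pyrolysis (syn elimination of an acid from a carboxylic or carbonic ester).

In both reactions the left-hand side is a single molecule and the right-hand side is two. The single molecule is an acetate ester in which the ester oxygen O7 is bonded to C2, a carbon that also carries one hydrogen, the methyl carbon C5 and the one group that differs between the members. One molecule on the right-hand side is the same in both reactions: acetic acid, with C4 as its carboxyl carbon and O7 and O9 as its oxygens. The other holds C2, C5 and the varied group. Between the two sides, H5-O9 is a new bond, while H5-C5 breaks and C2-O7 breaks. As drawn, C5-C2 rises to a double bond, O7-C4 rises to a double bond, and C4-O9 drops to a single bond.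

The changed group is the substituent on C2. In the methylcarbamoyl member it is the methylcarbamoyl group, joined to C2 through its carbonyl carbon. In the 4-(methoxycarbonyl)phenyl member it is a benzene ring joined to C2 through one ring carbon, with a methoxycarbonyl group on the ring carbon para to that one. On the left-hand side this group sits on C2, an atom whose bonds change and a stereocentre as drawn; on the right-hand side it sits on the same atom, now one end of the double bond to the methylene carbon C5.

The four numbers rest on the structures optimised in the gas phase; only the medium changes; the reaction energies stay electronic and at B3LYP-D3(BJ)/def2-SVP; a reaction energy is, for both members, the difference between the separate, relaxed molecules of the two sides, left-hand side subtracted from right-hand side; reaction energies are ranked with their signs, the more negative being the lower, and not ranked at 1.0 kcal/mol or less apart.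

In the gas phase, 22.8 kcal/mol is computed as the reaction energy of the methylcarbamoyl member, 19.0 kcal/mol as that of the 4-(methoxycarbonyl)phenyl member; the difference comes to 3.8 kcal/mol, and the lower value belongs to the 4-(methoxycarbonyl)phenyl member.

In a conductor-like polarizable continuum model of acetonitrile the reaction energy of the methylcarbamoyl member is 17.1 kcal/mol and that of the 4-(methoxycarbonyl)phenyl member 16.3 kcal/mol; neither is named as the lower, since 0.8 kcal/mol is too close to call.

On paper, the 4-(methoxycarbonyl)phenyl member's reaction forwards and the methylcarbamoyl member's backwards add up to an exchange, whose energy is the 4-(methoxycarbonyl)phenyl member's reaction energy less the methylcarbamoyl member's.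

The shifts from the gas phase to the conductor-like model of acetonitrile are -5.7 kcal/mol (the methylcarbamoyl member) and -2.7 kcal/mol (the 4-(methoxycarbonyl)phenyl member); the difference between the two changes by 3.0 kcal/mol, from -3.8 kcal/mol to -0.8 kcal/mol.

The count for this class covers 156 pairs built from 168 reactions: the median shift of a reaction energy is 2.9 kcal/mol in size, the median change of a difference 0.3 kcal/mol; eight in ten differences change by 0.6 kcal/mol or less; 87 pairs can be ranked in the gas phase, and in the conductor-like model of acetonitrile the ranking is unchanged in 75, reversed in none and lost, as too close, in 12; this pair is part of that count.

Given a further pair from this class, carry the difference in the gas phase over unchanged; eight times out of ten the difference in the conductor-like model of acetonitrile lies within 0.6 kcal/mol of that; of the 87 ranked pairs the ranking survives in 75; single reaction energies are shifted at least twice as much, 2.9 kcal/mol against 0.3 kcal/mol in the median; agreement between the two settings is counted; the accuracy of the continuum model is a separate matter.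

Carried over unchanged, this pair's difference would be off by 3.0 kcal/mol, outside the 0.6 kcal/mol allowed; the ranking that can be given in the gas phase, with the 4-(methoxycarbonyl)phenyl member lower, is too close to call in the conductor-like model of acetonitrile.

How often such an estimate holds was counted on some computed cases of the class; for further cases it may hold less often.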